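At the reactant end of the path stands `CC12CC(C1)[O:1][CH2:7]2`, a bicyclic ether in which the ring oxygen O1 is bonded to a methylene carbon, C7, and that carbon carries the two hydrogens H7a and H7b. On its other side C7 is joined to the quaternary carbon that bears the methyl group. The whole change, `CC12CC(C1)[O:1][CH2:7]2>>CC12CC(C1)[O+:1]=[C-:7]2.[H][H]`, is confined to this one methylene unit. Both hydrogens leave the same carbon: C7-H7b breaks, C7-H7a breaks, and H7b-H7a forms, so that a hydrogen molecule, `[H][H]`, is released. What remains, `CC12CC(C1)[O+:1]=[C-:7]2`, is drawn with a formal negative charge on C7 and a formal positive charge on O1, and O1-C7 rises to a double bond. At the transition state C7, H7a and H7b form a three-membered ring, while O1-C7 lies outside that ring.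

The drawn structures leave several matters open. Where along the path does the transition state lie? How do the loss of C7-H7b and the making of H7b-H7a stand relative to one another at that point? How high is the climb, and what is the energy when the hydrogen molecule has separated from C7?

Two conventions are needed for what comes next. On the descriptors, the charges are IAO charges and the bond orders are of Wiberg's kind, in the IAO basis. On the energies, barriers are counted from the minimum at the reactant end of the path; unless something else is named they are given in electronic energy, in the gas phase, at B3LYP-D3(BJ)/def2-SVP.

The place to examine is the triangle of C7, H7a and H7b, with attention to the distance between the two hydrogens and to the two distances from carbon. In the computed path, the transition state comes at 38% of the stretch of the path in which the bonds change. The three bonds can be inspected at that very place: 38% into the stretch of the path in which the bonds change, the electronic energy at B3LYP-D3(BJ)/def2-SVP in the gas phase stands at 88.1 kcal/mol above the minimum at the reactant end of the path; H7b-H7a is 1.02 Å long (bond order 0.33), C7-H7b is 1.23 Å long (0.62), C7-H7a is 1.90 Å long (0.50). On the matter of position, judged by how far the bond changes have come, the transition state is early. For the pair of bonds that share H7b, the calculation finds that at the transition state, C7-H7b and H7b-H7a are about equally far along. The midpoints of the three changes are also available from the path. For the new bond, H7b-H7a is half changed at 46% of the stretch of the path in which the bonds change. For the two bonds to carbon, C7-H7b is half changed at 45% of that stretch, and C7-H7a is half changed at 39% of that stretch. As to the overall form of the profile, the path runs in one stage.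

The height of the climb is given at two levels of theory on the same geometries. The path's own level yields an 88.1 kcal/mol barrier in electronic energy above the minimum at the reactant end of the path at B3LYP-D3(BJ)/def2-SVP in the gas phase. A single-point evaluation on that structure returns a 92.4 kcal/mol barrier in electronic energy above the minimum at the reactant end of the path at ωB97M-V/def2-TZVP//B3LYP-D3(BJ)/def2-SVP in the gas phase.

What remains is the product end, where the points of interest are the length of H7b-H7a, the separation of each hydrogen from C7, and the energy that the system retains there. In the optimised path, 98% into the stretch of the path in which the bonds change, the electronic energy at B3LYP-D3(BJ)/def2-SVP in the gas phase stands at 76.5 kcal/mol above the minimum at the reactant end of the path; H7b-H7a is 0.78 Å long (bond order 0.92), C7-H7b is 2.03 Å long (0.08), C7-H7a is 2.71 Å long (0.06).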